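`C1CC([CH2:10]/[CH:2]=[CH:1]\[CH:4]=[CH:8]/[CH:11]=[CH2:5])C1>>C1CC(/[CH:10]=[CH:2]/[CH:1]=[CH:4]\[CH:8]=[CH:11]/[CH3:5])C1`

`Clc1ccc([CH2:10]/[CH:2]=[CH:1]\[CH:4]=[CH:8]/[CH:11]=[CH2:5])cc1>>Clc1ccc(/[CH:10]=[CH:2]/[CH:1]=[CH:4]\[CH:8]=[CH:11]/[CH3:5])cc1`

Each of the two reactions drawn here, read from left to right, is a [1,7]-sigmatropic hydrogen shift.

In the cyclobutyl member and the 4-chlorophenyl member alike, the reactant is an open chain of seven carbon atoms, C10, C2, C1, C4, C8, C11 and C5, with three conjugated carbon-carbon double bonds: C2-C1, C4-C8 and C11-C5. C5 is the methylene end of the chain, and C10 at the other end is a saturated carbon bearing H10, a second hydrogen and one substituent. In both reactions the C10-H10 bond breaks and the C5-H10 bond forms in the same step. Along the chain, C10-C2, C1-C4 and C8-C11 each rise to a double bond, while C2-C1, C4-C8 and C11-C5 each drop to a single bond. The one group that is changed is that substituent, and it sits directly on C10, the atom whose bond to H10 breaks. The cyclobutyl member carries a saturated four-membered carbon ring there, joined through a ring carbon. The 4-chlorophenyl member carries a benzene ring there, with chlorine para to the point of attachment. Each product is a conjugated triene with a methyl group at C5, and C10 bears the group and one hydrogen.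

Every barrier below is computed at B3LYP-D3(BJ)/def2-SVP in the gas phase; both kinds of energy rest on the geometries computed at B3LYP-D3(BJ)/def2-SVP, and the harmonic frequencies are computed there too; either member's barrier starts from the reactant at its lowest located minimum; gaps of 1.0 kcal/mol or less are left uncalled; the zero-point-corrected energy is the electronic energy plus the zero-point energy of the harmonic vibrations.

In electronic energy one finds a barrier of 20.7 kcal/mol for the cyclobutyl member and of 18.2 kcal/mol for the 4-chlorophenyl member: the two lie 2.5 kcal/mol apart, and the 4-chlorophenyl member has the lower barrier.

The cyclobutyl member comes to a barrier of 17.9 kcal/mol in the zero-point-corrected energy, the 4-chlorophenyl member to one of 15.5 kcal/mol; the 4-chlorophenyl member's is the lower by 2.4 kcal/mol.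

Going from electronic energy to the zero-point-corrected energy, the barrier of the cyclobutyl member moves by -2.8 kcal/mol, that of the 4-chlorophenyl member by -2.7 kcal/mol; the gap, the 4-chlorophenyl member's barrier less the cyclobutyl member's, goes from -2.5 kcal/mol to -2.4 kcal/mol: a move of 0.1 kcal/mol.

Across 164 counted pairs of 66 reactions in this class, the sizes of the moves have these medians: 2.6 kcal/mol for a barrier, 0.1 kcal/mol for a gap; for eight of ten gaps the move is 0.2 kcal/mol or less; 102 of the pairs have a gap that is called in electronic energy: in the zero-point-corrected energy the order is kept in 97 of these, turned round in none and too close to call in 5; this pair is one of those counted.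

With a further pair of the class in view, the gap in electronic energy carries over to the zero-point-corrected energy as it is, within 0.2 kcal/mol in eight cases of ten; a single barrier is another matter: its median move, 2.6 kcal/mol, is at least twice the gap's, 0.1 kcal/mol; how true the harmonic treatment is lies outside these numbers.

Here the gap moves by 0.1 kcal/mol, which is within the allowance of 0.2 kcal/mol; the 4-chlorophenyl member has the lower barrier in electronic energy and in the zero-point-corrected energy alike: the order holds.

How often such an estimate holds was counted on some computed cases of the class; for further cases it may hold less often.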